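`C/[CH:6]=[CH:3]/[CH2:8][B-:9](F)(F)[N+:4](CC#N)=[CH2:2]`

I start with the ring in which the bonds change: C2, N4, B9, C8, C3, C6. Now the step as drawn: `C/[CH:6]=[CH:3]/[CH2:8][B-:9](F)(F)[N+:4](CC#N)=[CH2:2]>>C[C@H:6]([CH2:2][N:4](CC#N)[B:9](F)F)[CH:3]=[CH2:8]`. The step drawn here, read from left to right, is a transfer of the allyl group from boron to the imine carbon within the adduct of an allylborane with an imine, over a ring of six, giving an aminoborane.

I read the bonds off the structures. C6-C2 forms. C8-B9 breaks. C6-C3 drops to a single bond and C3-C8 rises to a double bond. N4-C2 drops to a single bond as well. C6 carries a methyl group. C2 is a methylene end, bonded to N4. N4 also carries the cyanomethyl group. B9 carries two fluorines.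

One convention now: by bond order is meant the Wiberg bond order in the IAO basis, by charge the IAO charge, at B3LYP-D3(BJ)/def2-SVP. N4 is drawn with a formal plus and B9 with a formal minus. Does charge shift on the two carbons that meet? C2 holds -0.06 e on C2 at the reactant end of the path and -0.09 e on C2 at the transition state. C6 holds -0.16 e on C6 at the reactant end of the path and -0.14 e on C6 at the transition state.

Now the saddle point. How long are the two bonds there? The optimised structure has 2.18 Å for C6-C2 and 1.75 Å for C8-B9. For scale, the ends of the path have C8-B9 at 1.64 Å at the reactant end of the path and C6-C2 at 1.55 Å at the product end of the path. The six reacting atoms form a chair.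

How far has each bond come? In bond order, the calculation has a bond order of 0.37 for C6-C2 at the transition state and a bond order of 0.66 for C8-B9. The allyl chain shows a bond order of 1.50 for C6-C3 and a bond order of 1.24 for C3-C8. N4-B9, drawn single on both sides, shows a bond order of 0.80 for N4-B9. C6-C2 has covered 34% of the way to its product bond order. C8-B9 has covered 21% of the way to its product bond order. The two forming and breaking bonds have made 28% of their change in bond order on average.

Where between reactant and product does that place the saddle point? The saddle point is early.

How high is the climb? Here the level is ωB97M-V/def2-TZVP//B3LYP-D3(BJ)/def2-SVP in the gas phase, energies are told in electronic energy and a barrier is measured from the minimum at the reactant end of the path, save where something else is named. The calculation gives a 6.2 kcal/mol barrier above the minimum at the reactant end of the path, in electronic energy at ωB97M-V/def2-TZVP//B3LYP-D3(BJ)/def2-SVP in the gas phase.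

Where does the step end? The path closes with a -27.3 kcal/mol reaction energy between the minima at the two ends of the path, in electronic energy at ωB97M-V/def2-TZVP//B3LYP-D3(BJ)/def2-SVP in the gas phase.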